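`[CH2:2]=[O+:3][O-:6].COc1cccc([CH:4]=[CH2:8])c1>>COc1cccc([C@H:4]2[O:6][O:3][CH2:2][CH2:8]2)c1`

`[CH2:2]=[O+:3][O-:6].C1CC1[CH:4]=[CH2:8]>>C1CC1[C@H:4]1[O:6][O:3][CH2:2][CH2:8]1`

One class holds both reactions shown: taken from left to right as drawn, either one is a 1,3-dipolar cycloaddition of a carbonyl oxide to an alkene.

The 3-methoxyphenyl member and the cyclopropyl member share one left-hand partner, the carbonyl oxide `[CH2:2]=[O+:3][O-:6]`, in which C2 is doubly bonded to the positively charged O3, and O3 is singly bonded to the negatively charged O6. Beside it, each left-hand side holds an alkene with a double bond between C4 and C8, and C8 is a methylene end. The right-hand side of each reaction is one neutral molecule, a five-membered ring with two neighbouring oxygen atoms. Two bonds are new there: C2-C8 forms between two carbon atoms, and O6-C4 forms between the terminal oxygen and the substituted alkene carbon. C2-O3 drops to a single bond, and C8-C4 drops to a single bond. The formal charges on O3 and O6 are gone. The one group that is changed is the substituent on C4. In the 3-methoxyphenyl member it is a benzene ring with a methoxy group meta to the point of attachment; in the cyclopropyl member it is a three-membered carbon ring. On each side this group sits directly on an atom whose bonds change: on the left on C4 of the alkene, on the right on C4 of the ring, bonded to O6 and C8.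

For both members the reaction energy is taken between the separate, relaxed molecules of the two sides, right-hand side less left-hand side; lower means more negative or less positive, and a lower member is named only where the two differ by more than 1.0 kcal/mol; what is compared throughout is the reaction energy at B3LYP-D3(BJ)/def2-SVP in the gas phase; the structures of reactants and products were optimised once, at B3LYP-D3(BJ)/def2-SVP, and their harmonic frequencies come from that level too; in the free energies the temperature is 298.15 K and each molecule is an ideal gas at 1 atm; both reactions join two molecules into one; the entropy lost with the free motion of two molecules enters only the free energy, with a plus sign.

In electronic energy the 3-methoxyphenyl member shows a reaction energy of -66.4 kcal/mol, the cyclopropyl member one of -69.2 kcal/mol, so that the cyclopropyl member lies 2.8 kcal/mol lower.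

For the reaction energy in free energy the calculation returns -49.4 kcal/mol for the 3-methoxyphenyl member and -50.9 kcal/mol for the cyclopropyl member; the cyclopropyl member's reaction energy is the lower of the two, by 1.5 kcal/mol.

The difference, the cyclopropyl member's reaction energy less the 3-methoxyphenyl member's, is what a formal exchange would cost or give: the cyclopropyl member's reaction forwards together with the 3-methoxyphenyl member's backwards.

From electronic energy to free energy, +17.0 kcal/mol is the shift of the 3-methoxyphenyl member's reaction energy and +18.3 kcal/mol that of the cyclopropyl member's; the difference between the two changes by 1.3 kcal/mol, from -2.8 kcal/mol to -1.5 kcal/mol.

For this class the count runs over 196 pairs, which draw on 175 reactions: the median shift of a reaction energy is 17.9 kcal/mol in size, the median change of a difference 0.4 kcal/mol; eight in ten differences change by 0.8 kcal/mol or less; a lower member can be named in electronic energy in 136 pairs: in free energy the same member is lower in 121, the other in none, and the call is too close in 15; this pair was itself counted.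

If a further pair from the class is to be judged, take the difference as it stands in electronic energy and use that value in free energy: eight pairs out of ten stay within 0.8 kcal/mol; of the 136 ranked pairs the ranking survives in 121; for a single reaction energy the median shift is 17.9 kcal/mol, two times the difference's 0.4 kcal/mol or more; what is measured is the change of the kind of energy, not the error of the harmonic treatment.

This pair: a change of 1.3 kcal/mol in the difference, outside the 0.8 kcal/mol that covers eight pairs in ten; and the cyclopropyl member keeps the lower reaction energy from electronic energy to free energy.

How often such an estimate holds was counted on some computed cases of the class; for further cases it may hold less often.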